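Here is the step, with its structures on both sides: `N#C[C:3]1=[C:9](C#N)[C@:8]2(c3ccccc3)[CH:4]=[CH:7][C@H:5]1[CH2:11][CH2:2]2>>N#C[c:3]1[c:9](C#N)[c:8](-c2ccccc2)[cH:4][cH:7][cH:5]1.[CH2:11]=[CH2:2]`. As drawn, from left to right, this step is a retro-Diels-Alder loss of an alkene from a bicyclooctadiene to an arene.

What would you think first, looking at that? The forecaster reasoned that the six-membered ring should end as a benzene ring carrying two cyano groups and a phenyl group. It reasoned that this gain should make the step strongly downhill, and it concluded that the transition state should be early.

Now read the left-hand structure with me, atom by atom. The six-membered ring runs through C3, C9, C8, C4, C7 and C5, with C9-C3 and C7-C4 drawn double. C3 and C9 each carry a cyano group. A two-carbon bridge, C11 and C2, ties C5 to C8. Two bonds break, C8-C2 and C5-C11, and C11-C2 rises to a double bond as the bridge leaves as the alkene.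

What separates the two bridgeheads? C8 bears the phenyl group and C5 bears a hydrogen. The forecaster reasoned that any radical or cationic character developing at C8 should spread into the phenyl ring and onto the neighbouring conjugated carbons. It expected C8-C2 to be noticeably longer than C5-C11 at the transition state.

And how hard should the climb be? The forecaster judged that the parent fragmentation should be demanding. It argued that the phenyl and cyano groups would help only in part, and it reasoned that they would leave the need to stretch two carbon-carbon single bonds at once.

Now open the calculation, and take the bond at the phenyl-bearing carbon. The optimised structures have C8-C2 at 1.58 Å at the reactant end of the path and C8-C2 at 2.19 Å at the transition state. The forecast of 2.32 Å for C8-C2 is 0.13 Å longer than the calculated value and counts as a hit.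

Cross the ring to the other bridgehead, where the path runs from C5-C11 at 1.57 Å at the reactant end of the path to C5-C11 at 2.02 Å at the transition state. The forecast of 2.15 Å for C5-C11 is 0.13 Å longer than the calculated value and counts as a hit. Set side by side, C5-C11 at the transition state, 2.02 Å, is shorter than C8-C2, 2.19 Å.

What motion carries the molecule over the saddle point? The structure there has a single imaginary frequency of 563i cm-1. In that mode, C8-C2 makes up 33% of the stretching of the two breaking bonds in the imaginary mode, and C5-C11 makes up 67% of the stretching of the two breaking bonds in the imaginary mode. The path has a single stage.

Let us look at the bonding next. From here on, by bond order is meant the Wiberg bond order in the IAO basis, by charge the IAO charge, at B3LYP-D3(BJ)/def2-SVP. For the two bonds on their way out, the bond order of C8-C2 at the transition state, 0.42, is smaller than that of C5-C11, 0.51. The bridge itself has C11-C2 with a bond order of 1.41 at the transition state. Around the ring, the saddle point carries C8-C9 with a bond order of 1.15, C8-C4 with a bond order of 1.19 and C3-C5 with a bond order of 1.15. Beside these stand C5-C7 with a bond order of 1.18, C9-C3 with a bond order of 1.48 and C7-C4 with a bond order of 1.68.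

How far along the change does that put the breaking bonds? Measured between the two ends of the path, C8-C2 stands at 55% of its change in bond order, and C5-C11 stands at 46% of its change in bond order. The two breaking bonds have made 51% of their change in bond order on average, and the calculation reports a synchronicity of 0.91 at the transition state. Where, then, does the transition state stand on the path? The blind forecast that the transition state would be early does not hold: the transition state is central.

That leaves the height of the climb. Unless something else is named, an energy here is an electronic energy at PBE0-D3(BJ)/def2-TZVP on geometries from B3LYP-D3(BJ)/def2-SVP in the gas phase, and a barrier is counted from the minimum at the reactant end of the path.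

Does a surrounding medium move the barrier? Going from the gas phase to the SMD (solvation model based on density) continuum model of toluene at B3LYP-D3(BJ)/def2-SVP, in electronic energy, moves the barrier, counted from the reactant at its lowest located minimum, by 0.1 kcal/mol, which counts as about the same. Take the other solvent, and going from the gas phase to the SMD (solvation model based on density) continuum model of acetonitrile at B3LYP-D3(BJ)/def2-SVP, in electronic energy, moves the barrier, counted from the reactant at its lowest located minimum, by 0.6 kcal/mol, which counts as about the same.

Now compare the methods on one set of structures. Keeping the structures of the saddle point and of the minima on both sides as B3LYP-D3(BJ)/def2-SVP gave them, the barrier in electronic energy above the minimum at the reactant end of the path in the gas phase is 28.1 kcal/mol at B3LYP-D3(BJ)/def2-SVP, 27.8 kcal/mol at B3LYP-D3(BJ)/6-31G(d), 31.6 kcal/mol at M06-2X/def2-TZVP, 35.0 kcal/mol at ωB97X-D/def2-TZVP and 32.1 kcal/mol at PBE0-D3(BJ)/def2-TZVP. The blind forecast of 31.0 kcal/mol for the barrier in electronic energy above the minimum at the reactant end of the path at PBE0-D3(BJ)/def2-TZVP//B3LYP-D3(BJ)/def2-SVP in the gas phase lies 1.1 kcal/mol under the calculated value and counts as a hit.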